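Question: what does exchanging the para halogen on the aryl ring of a nitrone do to the barrier and to the transition state of its cycloaddition with a nitroalkene?

Start with what the drawings show. In the 4-chlorophenyl member the whole reaction is `C/[N+:2]([O-:1])=[CH:3]/c1ccc(Cl)cc1.C/[CH:7]=[CH:5]/[N+](=O)[O-]>>C[N:2]1[O:1][C@H:5]([N+](=O)[O-])[C@@H:7](C)[C@@H:3]1c1ccc(Cl)cc1`. The nitrone `C/[N+:2]([O-:1])=[CH:3]/c1ccc(Cl)cc1` carries a methyl group on N2, a formal negative charge on O1 and the aryl ring on C3. The alkene `C/[CH:7]=[CH:5]/[N+](=O)[O-]` carries a methyl group on C7 and the nitro group on C5. Two bonds are new in the product: C3-C7 forms and O1-C5 forms, and the reacting atoms close a ring of five atoms. The transition state is exo in each case. The 4-fluorophenyl member starts from `C/[N+:2]([O-:1])=[CH:3]/c1ccc(F)cc1` and the same alkene. The halogen is the one thing that changes. It sits at the para position of the ring on C3, with the ring between it and the reacting atoms.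

From the structures alone, the forecaster reasoned that both halogens pull electrons through the sigma frame and give some back to the ring. It thought that fluorine would come close to neutral in sum, while chlorine should be a mild net acceptor. The forecaster argued that an acceptor on the aryl ring would weaken the interaction of the nitrone with the nitroalkene, so that the chlorine member should have the marginally higher barrier. It held that the opposite orbital interaction could make up part of this, and that the distance of the halogen from C3 should keep every effect small. The two barriers were expected to be nearly alike, with the fluorine member slightly below.

Now the energies: what follows is electronic energy at M06-2X/def2-TZVP on geometries from B3LYP-D3(BJ)/def2-SVP in the gas phase wherever nothing else is named, with each barrier counted from the separated molecules. At this level of theory, the barrier of the 4-chlorophenyl member and that of the 4-fluorophenyl member lie 0.0 kcal/mol apart, which counts as about the same. On the order of the two members, the forecast that the two barriers would come out about the same holds: the barrier for the 4-fluorophenyl member, 17.9 kcal/mol, and that for the 4-chlorophenyl member, 17.9 kcal/mol, are about the same. On the size of the difference, the forecast of 0.3 kcal/mol for the gap between the two barriers came out 0.3 kcal/mol too large, which counts as a hit.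

Next come the two transition states. The aryl ring stands on C3. C3-C7 is the bond to ask about, then O1-C5. The calculation gives C3-C7 at 2.05 Å and O1-C5 at 2.05 Å at the transition state of the 4-chlorophenyl member, and for the other halogen C3-C7 at 2.05 Å and O1-C5 at 2.06 Å at the transition state of the 4-fluorophenyl member. As to how far the bonds have changed, the bond orders are of Wiberg's kind, in the IAO basis, at B3LYP-D3(BJ)/def2-SVP. By this count, on average the two forming bonds stand at 44% of their change in bond order at the transition state of the 4-chlorophenyl member, with a synchronicity of 0.85 at the transition state of the 4-chlorophenyl member. With fluorine in place, on average the two forming bonds stand at 43% of their change in bond order at the transition state of the 4-fluorophenyl member, with a synchronicity of 0.83 at the transition state of the 4-fluorophenyl member. Set side by side at this level, the two members are about the same in the C3-C7 distance, the O1-C5 distance, the mean share of their change in bond order that the two forming bonds have made and the synchronicity, all at the transition state. Along the path, the transition state is central in both members. As to where the step ends, the calculation finds that the reaction energy in electronic energy between the separate, relaxed molecules of the two sides at M06-2X/def2-TZVP//B3LYP-D3(BJ)/def2-SVP in the gas phase for the 4-fluorophenyl member, -31.0 kcal/mol, and that for the 4-chlorophenyl member, -31.0 kcal/mol, are about the same. At the level of the geometries themselves, the barrier at B3LYP-D3(BJ)/def2-SVP for the 4-fluorophenyl member, 10.9 kcal/mol, and that for the 4-chlorophenyl member, 11.0 kcal/mol, are about the same.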